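Question: for the shift of the nitroso group from carbon to nitrogen in `C/[N:6]=[C:2](\N)[CH2:3][N:5]=O`, how does the computed barrier depend on the level at which the energy is evaluated?

At the saddle point the reacting atoms C2, C3, N5 and N6 form a ring of four atoms, and every bond that changes lies in it. The labelled reaction is `C/[N:6]=[C:2](\N)[CH2:3][N:5]=O>>C[N:6]([N:5]=O)[C:2](N)=[CH2:3]`. In the reactant `C/[N:6]=[C:2](\N)[CH2:3][N:5]=O` the nitroso nitrogen N5 is bonded to the methylene carbon C3, C3 is bonded to the amidine carbon C2, and C2 carries a double bond to N6, the nitrogen that bears the methyl group. In the product `C[N:6]([N:5]=O)[C:2](N)=[CH2:3]` N5 is attached to N6. So N5-N6 forms and C3-N5 breaks. In the same step C3-C2 rises to a double bond and C2-N6 drops to a single bond. The amino group on C2, the methyl group on N6 and the oxygen on N5 keep their bonds as drawn. No atom leaves the molecule, and reactant and product are isomers.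

The saddle point and the minima on both sides of it were optimised at B3LYP-D3(BJ)/def2-SVP in the gas phase. The other levels are single points on those structures. Two things are open. What does going from the level of the geometries to each of the other levels do to the barrier? And on which side of zero does the reaction energy lie at each of them?

A convention comes before any energy: unless something else is named, an energy here is an electronic energy at B3LYP-D3(BJ)/def2-SVP in the gas phase, and a barrier is counted from the minimum at the reactant end of the path.

The shifts are taken with the dispersion-free partner of the geometry level at the head of the list, then the two levels with the triple-zeta basis set. For the partner level, set against B3LYP-D3(BJ)/def2-SVP, B3LYP/def2-SVP//B3LYP-D3(BJ)/def2-SVP moves the barrier, counted from the minimum at the reactant end of the path, by 0.7 kcal/mol, which counts as about the same, both in electronic energy in the gas phase. Next, set against B3LYP-D3(BJ)/def2-SVP, M06-2X/def2-TZVP//B3LYP-D3(BJ)/def2-SVP raises the barrier, counted from the minimum at the reactant end of the path, by 12.2 kcal/mol, both in electronic energy in the gas phase. For the remaining level, set against B3LYP-D3(BJ)/def2-SVP, ωB97M-V/def2-TZVP//B3LYP-D3(BJ)/def2-SVP raises the barrier, counted from the minimum at the reactant end of the path, by 10.8 kcal/mol, both in electronic energy in the gas phase.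

Now the barriers themselves: keeping the structures of the saddle point and of the minima on both sides as B3LYP-D3(BJ)/def2-SVP gave them, the barrier in electronic energy above the minimum at the reactant end of the path in the gas phase is 27.4 kcal/mol at B3LYP-D3(BJ)/def2-SVP, 28.1 kcal/mol at B3LYP/def2-SVP, 39.6 kcal/mol at M06-2X/def2-TZVP and 38.2 kcal/mol at ωB97M-V/def2-TZVP.

The reaction energies are given in the same order of levels. For the isomerisation the calculation finds a reaction energy of -2.7 kcal/mol in electronic energy between the minima at the two ends of the path at B3LYP-D3(BJ)/def2-SVP in the gas phase. The single point beside it yields a reaction energy of -2.1 kcal/mol in electronic energy between the minima at the two ends of the path at B3LYP/def2-SVP//B3LYP-D3(BJ)/def2-SVP in the gas phase. Then comes a reaction energy of 1.1 kcal/mol in electronic energy between the minima at the two ends of the path at M06-2X/def2-TZVP//B3LYP-D3(BJ)/def2-SVP in the gas phase. The list closes with a reaction energy of 1.5 kcal/mol in electronic energy between the minima at the two ends of the path at ωB97M-V/def2-TZVP//B3LYP-D3(BJ)/def2-SVP in the gas phase.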